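`C=C/[C:5](C)=[CH:4]\[CH:9]=[CH:7]/[CH3:2]`

The bond to be made, H2-C5, and the bond to be broken, H2-C2, stand in the labelled reaction `C=C/[C:5](C)=[CH:4]\[CH:9]=[CH:7]/[CH3:2]>>C=C[C@H:5](C)/[CH:4]=[CH:9]\[CH:7]=[CH2:2]`. As drawn, from left to right, this step is a [1,5]-sigmatropic hydrogen shift. The reactant is an open-chain triene of eight carbon atoms with three conjugated double bonds: C7-C9, C4-C5 and that of an unlabelled vinyl group. C2 is the methyl carbon at one end of the chain, attached to C7, and H2 is one of its three hydrogen atoms. C7, C9 and C4 each carry one hydrogen atom. C5 carries none: its substituents are a second methyl group and the vinyl group, and its double bond runs to C4. The carbons C2, C7, C9, C4 and C5 make an unbranched run of five, with H2 on C2 at one end and the receiving atom C5 at the other. C2 and C4 are drawn cis across the C7-C9 double bond, and across the C4-C5 double bond C9 is drawn cis to the vinyl group and trans to the methyl group on C5. Four carbon-carbon bonds change order in the same step. C2-C7 rises to a double bond and C7-C9 drops to a single bond. C4-C9 rises to a double bond and C4-C5 drops to a single bond. No carbon-carbon bond forms or breaks outright, and the product is an isomer of the reactant. New in it are a methylene end at C2, which now bears two hydrogen atoms, a conjugated diene with C5 and C7 cis across the C4-C9 double bond, and a stereocentre at C5, drawn as one enantiomer, which bears the former H2, the methyl group, the vinyl group and C4. On geometries from B3LYP-D3(BJ)/def2-SVP throughout: electronic energies in the gas phase, with barriers from the reactant at its lowest located minimum. At B3LYP-D3(BJ)/def2-SVP this step's barrier is 42.9 kcal/mol, at B3LYP-D3(BJ)/def2-TZVP 44.1 kcal/mol: a move by +1.2 kcal/mol. The class's own record, 502 steps computed alike: a median move of +1.4 kcal/mol, eight of ten from +0.7 kcal/mol to +1.9 kcal/mol: this step lies inside that span. The barrier at B3LYP-D3(BJ)/def2-SVP with the class's median added came within 0.7 kcal/mol of the barrier at B3LYP-D3(BJ)/def2-TZVP in eight of ten or more of these steps: allow for as much on a next step of the class. Tried on this step: 44.3 kcal/mol expected, 44.1 kcal/mol found at B3LYP-D3(BJ)/def2-TZVP: off by 0.2 kcal/mol, inside the allowance.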